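Start from the drawing: `N#Cc1cccc([N:6]=[N+:7]=[N-:1])c1.CC(=O)[C:2](C)=[CH2:4]>>CC(=O)[C@:2]1(C)[N:1]=[N:7][N:6](c2cccc(C#N)c2)[CH2:4]1`. N6 is the azide nitrogen that bears the benzene ring, and that ring carries a cyano group meta to the azide. N1 is the terminal azide nitrogen, with no substituent on it, and N7 stands between them. On the alkene, C4 is a methylene end, while C2 carries a methyl group and an acetyl group.

Reading across the arrow, N6-C4 forms and N1-C2 forms, and a ring of five atoms closes in the product. C4-C2 drops to a single bond, and N6-N7 drops to a single bond. The step drawn here, read from left to right, is a 1,3-dipolar cycloaddition of an azide to an alkene.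

At the saddle point the reacting atoms form a ring of five atoms, and the arrangement is s-cis: the oxygen of the carbonyl group on C2 is on the same side of its bond to C2 as the double bond C4-C2. The saddle point and the minima on both sides were optimised at B3LYP-D3(BJ)/def2-SVP, and every other level here is a single point on those geometries.

So what is open? How high is the barrier at the level of the geometry, and what is the reaction energy? How far do those numbers differ when only the basis set is changed, and how far when functional and basis set are both changed?

Here the level is B3LYP-D3(BJ)/def2-SVP in the gas phase, energies are told in electronic energy and a barrier is measured from the separated molecules, save where something else is named. The calculation gives an 11.7 kcal/mol barrier in electronic energy above the separated molecules at B3LYP-D3(BJ)/def2-SVP in the gas phase. The full step from left to right comes to a -28.4 kcal/mol reaction energy in electronic energy between the separate, relaxed molecules of the two sides at B3LYP-D3(BJ)/def2-SVP in the gas phase.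

Now the two levels that differ from the geometry's own in basis set alone. The single point with the first of them yields a 10.9 kcal/mol barrier in electronic energy above the separated molecules at B3LYP-D3(BJ)/6-31G(d)//B3LYP-D3(BJ)/def2-SVP in the gas phase. For the full step, it has a -29.2 kcal/mol reaction energy in electronic energy between the separate, relaxed molecules of the two sides at B3LYP-D3(BJ)/6-31G(d)//B3LYP-D3(BJ)/def2-SVP in the gas phase. Going from B3LYP-D3(BJ)/def2-SVP to B3LYP-D3(BJ)/6-31G(d)//B3LYP-D3(BJ)/def2-SVP, in electronic energy in the gas phase, moves the barrier, counted from the separated molecules, by 0.8 kcal/mol: the two values count as about the same.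

The other basis set brings a 15.9 kcal/mol barrier in electronic energy above the separated molecules at B3LYP-D3(BJ)/def2-TZVP//B3LYP-D3(BJ)/def2-SVP in the gas phase. The full step there comes to a -21.4 kcal/mol reaction energy in electronic energy between the separate, relaxed molecules of the two sides at B3LYP-D3(BJ)/def2-TZVP//B3LYP-D3(BJ)/def2-SVP in the gas phase. Going from B3LYP-D3(BJ)/def2-SVP to B3LYP-D3(BJ)/def2-TZVP//B3LYP-D3(BJ)/def2-SVP, in electronic energy in the gas phase, raises the barrier, counted from the separated molecules, by 4.2 kcal/mol.

The remaining level differs from the geometry's own in both functional and basis set. That single point yields a 17.1 kcal/mol barrier in electronic energy above the separated molecules at ωB97X-D/6-311+G(d,p)//B3LYP-D3(BJ)/def2-SVP in the gas phase. Its value for the full step is a -31.8 kcal/mol reaction energy in electronic energy between the separate, relaxed molecules of the two sides at ωB97X-D/6-311+G(d,p)//B3LYP-D3(BJ)/def2-SVP in the gas phase. Going from B3LYP-D3(BJ)/def2-SVP to ωB97X-D/6-311+G(d,p)//B3LYP-D3(BJ)/def2-SVP, in electronic energy in the gas phase, raises the barrier, counted from the separated molecules, by 5.4 kcal/mol.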